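`CC[C:4]1=[CH:1][CH:2]=[CH:8]C1.C[N:7]=[CH2:9]`

Look at the ring of six reacting atoms: C4, C1, C2, C8, C9 and N7. Four of them come from the cyclopentadiene `CC[C:4]1=[CH:1][CH:2]=[CH:8]C1`, whose ethyl group stands on C4, and two from the imine `[CH2:9]=[N:7]C`, which bears a methyl group on N7. Which bonds must change? C8-C9 forms and C4-N7 forms. C8-C2 drops to a single bond, C1-C4 drops to a single bond, and so does C9-N7, while C2-C1 rises to a double bond. The product is the bicyclic amine `CC[C@]12C=C[C@H](CN1C)C2`, and the transition state located is the exo one.

Now you ask: how high is the barrier? That question has several answers, and you need a convention to start with: unless something else is named, an energy here is an electronic energy at ωB97M-V/def2-TZVP on geometries from B3LYP-D3(BJ)/def2-SVP in the gas phase, and a barrier is counted from the separated molecules. With that fixed, the saddle point stands at a 25.4 kcal/mol barrier in electronic energy above the separated molecules at ωB97M-V/def2-TZVP//B3LYP-D3(BJ)/def2-SVP in the gas phase.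

What happens when you change the kind of energy? With the vibrations' ground level included you have a 27.4 kcal/mol barrier in electronic energy with zero-point energy above the separated molecules at ωB97M-V/def2-TZVP//B3LYP-D3(BJ)/def2-SVP in the gas phase. The thermal terms come next, and you obtain a 26.5 kcal/mol barrier in enthalpy above the separated molecules at ωB97M-V/def2-TZVP//B3LYP-D3(BJ)/def2-SVP in the gas phase. The step after that is the one to watch: going from electronic energy to free energy (harmonic, 1 atm) at B3LYP-D3(BJ)/def2-SVP in the gas phase raises the barrier, counted from the separated molecules, by 14.6 kcal/mol. On the reference energies this appears as a 40.0 kcal/mol barrier in free energy (harmonic, 1 atm) above the separated molecules at ωB97M-V/def2-TZVP//B3LYP-D3(BJ)/def2-SVP in the gas phase. How are the low modes handled? With the other treatment the result is a 40.3 kcal/mol barrier in free energy (low modes after Grimme, 1 atm) above the separated molecules at ωB97M-V/def2-TZVP//B3LYP-D3(BJ)/def2-SVP in the gas phase. Then comes the standard state. For a free energy of dissolved species, the standard state is a fixed reference concentration of each species, in place of the fixed reference pressure used for a gas. Quoted that way, the same saddle point carries a 38.4 kcal/mol barrier in free energy (low modes after Grimme, 1 M) above the separated molecules at ωB97M-V/def2-TZVP//B3LYP-D3(BJ)/def2-SVP in the gas phase.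

Now keep the geometries and change the level of theory. Side by side, the barrier in electronic energy above the separated molecules in the gas phase, always with the saddle point and the minima on both sides as optimised at B3LYP-D3(BJ)/def2-SVP, comes to 20.3 kcal/mol at B3LYP-D3(BJ)/def2-SVP, 19.6 kcal/mol at B3LYP-D3(BJ)/6-31G(d), 23.8 kcal/mol at M06-2X/6-311+G(d,p), 26.5 kcal/mol at ωB97X-D/def2-TZVP and 25.4 kcal/mol at ωB97M-V/def2-TZVP. Against the geometry's own level you can read each shift. Set against B3LYP-D3(BJ)/def2-SVP, B3LYP-D3(BJ)/6-31G(d)//B3LYP-D3(BJ)/def2-SVP moves the barrier, counted from the separated molecules, by 0.7 kcal/mol, which counts as about the same, both in electronic energy in the gas phase. Set against B3LYP-D3(BJ)/def2-SVP, M06-2X/6-311+G(d,p)//B3LYP-D3(BJ)/def2-SVP raises the barrier, counted from the separated molecules, by 3.5 kcal/mol, both in electronic energy in the gas phase. Set against B3LYP-D3(BJ)/def2-SVP, ωB97X-D/def2-TZVP//B3LYP-D3(BJ)/def2-SVP raises the barrier, counted from the separated molecules, by 6.2 kcal/mol, both in electronic energy in the gas phase.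

And the medium? Going from the gas phase to the SMD (solvation model based on density) continuum model of toluene at B3LYP-D3(BJ)/def2-SVP, in electronic energy, moves the barrier, counted from the separated molecules, by 0.7 kcal/mol, which counts as about the same. Going from the gas phase to the SMD (solvation model based on density) continuum model of acetonitrile at B3LYP-D3(BJ)/def2-SVP, in electronic energy, moves the barrier, counted from the separated molecules, by 0.5 kcal/mol, which counts as about the same.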